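`C/[N:8]=[CH:1]/[CH:2]=[C:5](/c1ccco1)[O:9][SiH:7](C)C`

In the left-hand molecule the reacting silicon, Si7, carries one hydrogen and two methyl groups and is tied to oxygen O9, while nitrogen N8, at the other end of the chain, carries a methyl group: `C/[N:8]=[CH:1]/[CH:2]=[C:5](/c1ccco1)[O:9][SiH:7](C)C>>C[N:8](/[CH:1]=[CH:2]\[C:5](c1ccco1)=[O:9])[SiH:7](C)C`. As drawn, from left to right, this step is a 1,5-shift of a silyl group from oxygen to nitrogen. The reactant is an open chain of five atoms running from N8 to O9. N8 is double-bonded to C1, C1 is singly bonded to C2, and C2 is double-bonded to C5; C1 and C2 each bear one hydrogen. C5 carries O9 and a furan ring, attached through the ring carbon next to the ring oxygen. One end of the reactant is an imine and the other a silyl enol ether. The product is a ketone at C5 with an amine nitrogen at N8, joined by a carbon-carbon double bond, and N8 and C5 stand cis across that double bond. N8-Si7 is the new bond on the product side. O9-Si7 is gone: silicon passes from O9 to N8. C5-O9 rises to a double bond. C1-C2 rises to a double bond. N8-C1 drops to a single bond. C2-C5 drops to a single bond. The comparison is of electronic energies in the gas phase; only the level of the energy changes: the geometries are those of B3LYP-D3(BJ)/def2-SVP; a reaction energy is the difference between the reactant and the product, each at its lowest located minimum. For this step the calculation gives a reaction energy of 2.1 kcal/mol at M06-2X/def2-TZVP and of 1.2 kcal/mol at ωB97M-V/def2-TZVP; that is a shift of -0.9 kcal/mol. Among the 66 steps counted for this class, the shift has a median of -1.4 kcal/mol, eight of ten from -2.1 kcal/mol to -0.7 kcal/mol; among those counted, this step lies inside that span. On a further step of the class, the class's rule gives its reaction energy at ωB97M-V/def2-TZVP as the one at M06-2X/def2-TZVP less 1.4 kcal/mol, give or take 0.7 kcal/mol (how far the span above reaches from its median); what the margin covers is the shift's spread among the counted steps, not the error of either level. Applied to this step, the rule turns 2.1 kcal/mol into 0.7 kcal/mol (less 1.4 kcal/mol), against 1.2 kcal/mol at ωB97M-V/def2-TZVP, 0.5 kcal/mol away, inside the margin.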